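Bonds to account for in `COC(=O)[C@:2]12[C@@H]3C[C@@H]3[C@H:7]([CH:1]=[CH:5]1)[O:9][C:6]2=O>>COC(=O)[C:2]1=[CH:5][CH:1]=[CH:7][C@H]2C[C@H]21.O=[C:6]=[O:9]`: C2-C6 and C7-O9 have to break, and no bond forms between atoms that were unbonded in the reactant.

The step drawn here, read from left to right, is a retro-Diels-Alder loss of carbon dioxide from the bicyclic adduct of a 2-pyrone and an alkene.

Reactant, atom by atom. C2 and C7 are the two bridgeheads, and three two-atom bridges run between them. One bridge is the alkene: C5 sits on C2, C1 sits on C7. One is the lactone: C6 is the carbonyl carbon bonded to C2, and O9 is the ring oxygen bonded to C7. The third is a pair of unlabelled methine carbons that share a methylene carbon, which makes a cyclopropane ring. Each bridgehead has one of those methine carbons on it. So C2-C6 and C7-O9 each run from a bridgehead into the lactone bridge.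

What sits on the reacting atoms, as drawn. C2 has no hydrogen: it carries the methyl ester group, along with C5, C6 and a cyclopropane carbon. C7 carries one hydrogen, plus O9, C1 and the other cyclopropane carbon. C5 and C1 each carry one hydrogen. C6 keeps its carbonyl oxygen, and O9 has no substituent, being bonded to C6 and C7 alone.

Now the two products. C6 and O9 leave as a unit with the carbonyl oxygen, as carbon dioxide, and O9-C6 rises to a double bond. In the ester that stays behind, C2-C5 rises to a double bond, C1-C7 rises to a double bond, and C5-C1 drops to a single bond. That leaves a six-membered carbocycle with the three-membered ring still fused to it. The two double bonds are joined through C5-C1, and the methyl ester group stays on C2, now at one end of that diene. C2 and C7 are stereocentres in the reactant and alkene carbons in the product.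

Shape at the saddle point: s-cis, meaning the ester carbonyl on C2 has its oxygen on the same side of its bond to C2 as the forming double bond C2-C5.

Question for these notes: how far have C2-C6 and C7-O9 come at the saddle point, and where does that put this step among its class?

A bond's progress is the share made of its change in Wiberg bond order from end to end of the path; the energies, electronic, in the gas phase, at B3LYP-D3(BJ)/def2-SVP, count from the minimum at the reactant end of the path. 19.8 kcal/mol is the barrier, -23.1 kcal/mol the reaction energy. The saddle point has C2-C6 at 1.81 Å (bond order 0.58) and C7-O9 at 2.06 Å (bond order 0.34). At the saddle point the two breaking bonds have come 48% of their way on the mean; its class, 246 steps computed alike, has a median of 54%, with eight of ten from 53% to 55%: this step lies under the lower end of that span. Of these steps the half with a reaction energy of -9.5 kcal/mol or under has its saddle points at a median of 54%, the other half at 54%: within a point of each other: in this class the two halves do not part; this step is of the more downhill half. Its class beside two others computed alike, in the order of their median reaction energies; each gives that median and the median of how far the bonds have come at the saddle points: 78 steps of the kind a Diels-Alder reaction with an alkyne as the dienophile: -54.9 kcal/mol, 29%; this step's own class, 246 steps: -9.5 kcal/mol, 54%; 648 steps of the kind a [1,5]-sigmatropic hydrogen shift: -1.4 kcal/mol, 49%. Of every 100 steps of this step's class 0 have the bond in C2-C6's place further along at the saddle point, 100 the one in C7-O9's place, and in 0 the two are level or no call can be made; in this step C7-O9 is the further along. On a next step of this step's class allow for one point to either side of the class's median: eight of ten or more of its steps lie within that.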